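`C[Si](C)(C)C[N:1]1[CH2:8][CH2:3][C:5]1=O>>C[Si](C)(C)C[N:1]=[C:5]=O.[CH2:8]=[CH2:3]`

`CC(=O)c1ccc([N:1]2[CH2:8][CH2:3][C:5]2=O)cc1>>CC(=O)c1ccc([N:1]=[C:5]=O)cc1.[CH2:8]=[CH2:3]`

The two reactions drawn here belong to one class: read from left to right, each is a [2+2] cycloreversion of a beta-lactam to an alkene and an isocyanate.

Both reactions start from the same ring: in each beta-lactam the nitrogen N1, the methylene carbons C8 and C3 and the carbonyl carbon C5 make up a four-membered ring, held by the bonds N1-C8, C8-C3, C3-C5 and C5-N1. The ring atoms and their bond changes are the same in both reactions. Two bonds break as drawn: C3-C5 breaks and C8-N1 breaks. Of the two remaining ring bonds, C3-C8 rises to a double bond and N1-C5 rises to a double bond. The one group that is changed stands on N1, a reacting atom that loses its bond to C8. In the (trimethylsilyl)methyl member, N1 carries a methylene carbon, and this carbon carries a silicon atom with three methyl groups. In the 4-acetylphenyl member, N1 carries a benzene ring directly, and an acetyl group stands on the ring carbon para to N1. The products are ethene, made of C3 and C8, and an isocyanate that contains N1, C5 and the oxygen on C5 and keeps the group on N1: (trimethylsilyl)methyl isocyanate from the (trimethylsilyl)methyl member, 4-acetylphenyl isocyanate from the 4-acetylphenyl member.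

A barrier means, for both members, the height above the reactant at its lowest located minimum; a gap is called only where it is larger than 1.0 kcal/mol; both kinds of energy rest on the geometries computed at B3LYP-D3(BJ)/def2-SVP, and the harmonic frequencies are computed there too; the numbers compared are barriers at B3LYP-D3(BJ)/def2-SVP in the gas phase; the free energies are for 298.15 K, each molecule taken as an ideal gas at 1 atm.

In electronic energy one finds a barrier of 60.9 kcal/mol for the (trimethylsilyl)methyl member and of 58.5 kcal/mol for the 4-acetylphenyl member; the gap is 2.4 kcal/mol, and the lower barrier is the 4-acetylphenyl member's.

For the (trimethylsilyl)methyl member the barrier in free energy is 55.9 kcal/mol, for the 4-acetylphenyl member it is 53.9 kcal/mol: the 4-acetylphenyl member has the lower barrier, by 2.0 kcal/mol.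

The change from electronic energy to free energy moves the (trimethylsilyl)methyl member's barrier by -5.0 kcal/mol and the 4-acetylphenyl member's by -4.6 kcal/mol; taken as the 4-acetylphenyl member's barrier less the (trimethylsilyl)methyl member's, the gap is -2.4 kcal/mol in electronic energy and -2.0 kcal/mol in free energy, a move of 0.4 kcal/mol.

Among 41 counted pairs that 32 reactions of the class form, the sizes of the moves have these medians: 4.2 kcal/mol for a barrier, 0.6 kcal/mol for a gap; for eight of ten gaps the move is 1.0 kcal/mol or less; the order that is called in electronic energy, in 12 pairs, stands in free energy in 8, is turned round in none and is too close to call in 4; the class's count takes in this pair too.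

When a further pair of the class is taken up, carry the gap over from electronic energy to free energy unchanged and allow 1.0 kcal/mol, which covers eight cases of ten; a barrier by itself moves by 4.2 kcal/mol in the median, at least twice as far as a gap (0.6 kcal/mol); none of these numbers says how accurate the harmonic treatment is.

This pair's gap moves by 0.4 kcal/mol, within the allowance of 1.0 kcal/mol; the pair's order holds: the 4-acetylphenyl member has the lower barrier in electronic energy and in free energy.

How often such an estimate holds was counted on some computed cases of the class; for further cases it may hold less often.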